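`C/[C:9](c1ccc(Cl)cc1)=[S+:3]\[O-:6].C[C:8]#[C:5]Br`

Five atoms make up the ring in which the bonds change at the saddle point: C9, S3, O6, C5 and C8. They come from two molecules, and the reaction as drawn is `C/[C:9](c1ccc(Cl)cc1)=[S+:3]\[O-:6].C[C:8]#[C:5]Br>>C[C@@:9]1(c2ccc(Cl)cc2)[S:3][O:6][C:5](Br)=[C:8]1C`.

The step drawn here, read from left to right, is a 1,3-dipolar cycloaddition of a sulfine (a thiocarbonyl oxide) to an alkyne.

What does the sulfine bring to the ring? It brings C9, S3 and O6. C9 carries a methyl group and a phenyl group with chlorine para to C9, and it is drawn with a double bond to S3. S3 bears the formal positive charge and a single bond to O6, and O6 bears the formal negative charge.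

What does the alkyne bring? It brings C8 and C5, joined by a triple bond. C8 carries a methyl group, and C5 carries a bromine atom.

Which atoms are paired? C9 meets C8, the carbon with the methyl group, and O6 meets C5, the carbon with the bromine atom. C9-C8 forms and O6-C5 forms: two new bonds, each linking the sulfine to the alkyne.

What becomes of the bonds already there? C9-S3 drops to a single bond, and C8-C5 drops to a double bond. S3-O6 is drawn as a single bond on both sides. No bond is drawn as broken, and the formal charges on S3 and O6 are absent from the product.

What is new in the product? A closed ring now runs through the two new bonds. C9 bears four single bonds, to its methyl group, the chlorophenyl group, S3 and C8, and it is a stereocentre. S3 links C9 to O6. C5 bears the bromine atom and O6, C8 bears its methyl group, and these two carbons share the double bond.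

Counted from the separated molecules; in this class two molecules meet at the saddle point; all at B3LYP-D3(BJ)/def2-SVP in the gas phase, the geometries and harmonic frequencies too.

Zero-point energy is what a molecule's vibrations keep at absolute zero; a barrier takes in its change from starting point to saddle point.

This reaction's barrier: 13.9 kcal/mol in electronic energy, 14.9 kcal/mol with zero-point energy; the correction is +1.0 kcal/mol.

In the 615 reactions counted for this class the median correction is +1.0 kcal/mol, four in five from +0.7 kcal/mol to +1.3 kcal/mol.

For a further reaction of the class: its electronic barrier plus 1.0 kcal/mol, margin 0.3 kcal/mol: enough in at least four of five counted reactions.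

For this reaction the sum is 14.9 kcal/mol, the computed barrier 14.9 kcal/mol: a gap of 0.0 kcal/mol, inside the margin. Oxidised sulfur needs a larger basis than def2-SVP. With the geometries unchanged, a better level, ωB97M-V/def2-TZVP, gives this step an electronic barrier of 23.3 kcal/mol.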